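`CO[C:1]1=[C:4](Cl)[CH2:8][O:6][C:3](=O)[CH2:2]1>>CO[C:1]([C:4](Cl)=[CH2:8])=[CH2:2].O=[C:3]=[O:6]`

`O=[C:3]1[CH2:2][C:1](c2cccc(Cl)c2)=[C:4](Cl)[CH2:8][O:6]1>>O=[C:3]=[O:6].Clc1cccc([C:1](=[CH2:2])[C:4](Cl)=[CH2:8])c1`

Taken from left to right as drawn, each of the two reactions is a retro-hetero-Diels-Alder loss of carbon dioxide from a 3,6-dihydro-2-pyranone to a diene.

Same skeleton twice. In both the methoxy member and the 3-chlorophenyl member, the left-hand side is one six-membered ring carrying a chlorine and a ring carbonyl group. Round the ring: C1, C2, C3, O6, C8, C4, and back to C1, with the drawn carbon-carbon double bond between C1 and C4, the chlorine on C4 and the carbonyl oxygen on C3. The right-hand side is two molecules: carbon dioxide, made of C3 with its two oxygens, O6 among them, and an open-chain diene running C2, C1, C4, C8.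

Bond changes, the same for both members. C2-C3 and C8-O6 break, and the ring is gone. C2-C1 rises to a double bond, C4-C8 rises to a double bond, and O6-C3 rises to a double bond. C1-C4 drops to a single bond. No bond joins two atoms that were unbonded on the left.

The one thing changed between the members is the group on C1: methoxy, attached through its oxygen, in the methoxy member; 3-chlorophenyl, attached through a ring carbon, in the 3-chlorophenyl member. It sits on C1 on both sides. C1 is itself an atom whose bonds change, and it is next to C2, one end of a bond that breaks.

Neither the kind of energy nor the medium changes: each number is an electronic reaction energy in the gas phase; lower means further towards the negative; at 1.0 kcal/mol or less apart, two reaction energies are too close to call; the four numbers rest on the structures optimised at B3LYP-D3(BJ)/def2-SVP; both reaction energies are defined alike: the difference between the separate, relaxed molecules of the two sides, with the left-hand side subtracted.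

For the reaction energy at B3LYP-D3(BJ)/def2-SVP the calculation returns -1.4 kcal/mol for the methoxy member and 3.0 kcal/mol for the 3-chlorophenyl member, so that the methoxy member lies 4.4 kcal/mol lower.

Taken at ωB97M-V/def2-TZVP, the reaction energy is -3.0 kcal/mol in the methoxy member's case and 1.2 kcal/mol in the 3-chlorophenyl member's, so that the methoxy member lies 4.2 kcal/mol lower.

The difference, the 3-chlorophenyl member's reaction energy less the methoxy member's, is what a formal exchange would cost or give: the 3-chlorophenyl member's reaction forwards together with the methoxy member's backwards.

On going from B3LYP-D3(BJ)/def2-SVP to ωB97M-V/def2-TZVP the reaction energy of the methoxy member shifts by -1.6 kcal/mol, the one of the 3-chlorophenyl member by -1.8 kcal/mol; with its sign, the difference is +4.4 kcal/mol before and +4.2 kcal/mol after the change, 0.2 kcal/mol apart.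

In this class, where 388 pairs of 307 reactions are counted, a pair's difference changes by a median of 0.4 kcal/mol, against 1.3 kcal/mol for a reaction energy alone, both as sizes; in eight pairs out of ten the change is 1.3 kcal/mol or less; of 286 pairs with a lower member at B3LYP-D3(BJ)/def2-SVP, that member is still the lower at ωB97M-V/def2-TZVP in 255, the other one in none, and the call is too close in 31; this pair was itself counted for the class.

For one more pair from the class, take the difference as it stands at B3LYP-D3(BJ)/def2-SVP and use that value at ωB97M-V/def2-TZVP: eight pairs out of ten stay within 1.3 kcal/mol; in 255 of the 286 ranked pairs the lower member stays the same; one reaction energy alone shifts by 1.3 kcal/mol in the median, at least double the 0.4 kcal/mol of a difference; the accuracy of either level is not what these counts test.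

Held against that rule, this pair's difference changes by 0.2 kcal/mol, within the rule's 1.3 kcal/mol; the methoxy member stays the lower member, at B3LYP-D3(BJ)/def2-SVP and at ωB97M-V/def2-TZVP.

How often such an estimate holds was counted on some computed cases of the class; for further cases it may hold less often.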